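Which bonds have to be made and broken in `[F:8][C:7][F:5].CCOC(=O)C(C)(C)[C:4]#[CH:1]>>CCOC(=O)C(C)(C)[C:4]1=[CH:1][C@@:7]1([F:8])[F:5]`, and what barrier does this step have in two kinds of calculation?

The step drawn here, read from left to right, is an addition of a singlet carbene to an alkyne (a cyclopropene forms).

Two bonds form, C7-C1 and C7-C4, and both end at C7, the carbene carbon of `[F:8][C:7][F:5]`, which bears the two fluorine atoms F8 and F5. No bond breaks in the drawing: C1-C4, a triple bond in the alkyne `[CH:1]#[C:4]C(C)(C)C(=O)OCC`, is drawn double in the product. This alkyne is terminal. C1 carries one hydrogen, and C4 is bonded to a quaternary carbon that holds two methyl groups and an ethyl ester group, whose carbonyl carbon stands one atom away from C4. The product `CCOC(=O)C(C)(C)[C:4]1=[CH:1][C:7]1([F:8])[F:5]` contains a new three-membered ring made of C1, C4 and C7, with its double bond between C1 and C4, and C7 now bears two ring bonds and both fluorine atoms.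

Counted from the separated molecules: electronic energies, gas phase, geometries from B3LYP-D3(BJ)/def2-SVP throughout.

+7.5 kcal/mol: by so much this step's barrier moves from B3LYP-D3(BJ)/def2-SVP, 2.4 kcal/mol, to ωB97M-V/def2-TZVP, 9.9 kcal/mol.

Eight of ten of the 82 steps of its class computed alike show a move between +5.7 kcal/mol and +7.5 kcal/mol, with a median of +6.8 kcal/mol: this step lies at the upper edge of that span.

Take the barrier at B3LYP-D3(BJ)/def2-SVP of a next step computed alike and add the median of its class; the barrier at ωB97M-V/def2-TZVP should lie within 1.1 kcal/mol of that: the sum lay that near in eight of ten or more of the steps counted.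

This step's own barriers, 2.4 kcal/mol at B3LYP-D3(BJ)/def2-SVP and 9.9 kcal/mol at ωB97M-V/def2-TZVP, differ by 7.5 kcal/mol; adding the median gives 9.2 kcal/mol and leaves 0.7 kcal/mol: within the allowance.

This step is one of the 82 steps counted.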